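Two bonds form and two break in `Fc1cc(F)c[n:1]c1.C1CC1[C:2](=[O:4])[O:7][OH:3]>>Fc1cc(F)c[n+:1]([O-:3])c1.C1CC1[C:2]([OH:4])=[O:7]`: N1-O3 and H3-O4 form, while O3-H3 and O3-O7 break. Reading the labels, O3 is the peroxide oxygen that carries H3, O7 is its neighbour on C2, and O4 is the carbonyl oxygen of `[O:4]=[C:2]([O:7][OH:3])C1CC1`. N1 is the ring nitrogen of `Fc1c[n:1]cc(F)c1`. In `[O-:3][n+:1]1cc(F)cc(F)c1`, N1 bears a formal positive charge and O3 a formal negative one. In `[O:7]=[C:2]([OH:4])C1CC1`, O4 carries the former H3. On the way there, C2-O7 rises to a double bond and C2-O4 drops to a single bond. As drawn, from left to right, this step is an oxidation of a pyridine at nitrogen to its N-oxide by a peracid.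

The saddle point and the minima on both sides were optimised at B3LYP-D3(BJ)/def2-SVP, and every other level here is a single point on those geometries. A sceptic has three things to ask of that. How high does the saddle point stand? How much of that number belongs to the level? And how much energy separates the two sides? Unless something else is named, barriers are counted from the separated molecules and given in electronic energy, in the gas phase, at B3LYP-D3(BJ)/def2-SVP.

What a change of level does comes before any barrier itself. Take first the level nearest in name to the geometry's own. With B3LYP-D3(BJ)/def2-SVP as the reference, B3LYP/6-31G(d)//B3LYP-D3(BJ)/def2-SVP gives a barrier, counted from the separated molecules, that is 3.2 kcal/mol higher, in electronic energy in the gas phase. What does a second functional do to the same structures? With B3LYP-D3(BJ)/def2-SVP as the reference, PBE0-D3(BJ)/def2-TZVP//B3LYP-D3(BJ)/def2-SVP gives a barrier, counted from the separated molecules, that is 5.4 kcal/mol higher, in electronic energy in the gas phase. Now a third functional, with one basis set. With B3LYP-D3(BJ)/def2-SVP as the reference, ωB97X-D/6-311+G(d,p)//B3LYP-D3(BJ)/def2-SVP gives a barrier, counted from the separated molecules, that is 8.1 kcal/mol higher, in electronic energy in the gas phase. And that third functional with another basis set? With B3LYP-D3(BJ)/def2-SVP as the reference, ωB97X-D/def2-TZVP//B3LYP-D3(BJ)/def2-SVP gives a barrier, counted from the separated molecules, that is 10.4 kcal/mol higher, in electronic energy in the gas phase.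

A shift is only a difference, and the reader still has to know the barriers themselves. Keeping the structures of the saddle point and of the minima on both sides as B3LYP-D3(BJ)/def2-SVP gave them, the barrier in electronic energy above the separated molecules in the gas phase is 15.9 kcal/mol at B3LYP-D3(BJ)/def2-SVP, 19.1 kcal/mol at B3LYP/6-31G(d), 21.3 kcal/mol at PBE0-D3(BJ)/def2-TZVP, 24.0 kcal/mol at ωB97X-D/6-311+G(d,p) and 26.3 kcal/mol at ωB97X-D/def2-TZVP.

That leaves the two ends of the path, and the same question of level applies to them. The geometry's own level comes first here too, with a reaction energy of -23.6 kcal/mol at B3LYP-D3(BJ)/def2-SVP in the gas phase, in electronic energy, between the separate, relaxed molecules of the two sides. The single points then begin with a reaction energy of -20.0 kcal/mol at B3LYP/6-31G(d)//B3LYP-D3(BJ)/def2-SVP in the gas phase, in electronic energy, between the separate, relaxed molecules of the two sides. Next comes a reaction energy of -24.0 kcal/mol at PBE0-D3(BJ)/def2-TZVP//B3LYP-D3(BJ)/def2-SVP in the gas phase, in electronic energy, between the separate, relaxed molecules of the two sides. The third functional gives a reaction energy of -23.6 kcal/mol at ωB97X-D/6-311+G(d,p)//B3LYP-D3(BJ)/def2-SVP in the gas phase, in electronic energy, between the separate, relaxed molecules of the two sides. With the other basis set, the calculation arrives at a reaction energy of -22.7 kcal/mol at ωB97X-D/def2-TZVP//B3LYP-D3(BJ)/def2-SVP in the gas phase, in electronic energy, between the separate, relaxed molecules of the two sides.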